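Which bonds are made and which are lost in `O=C1CC[N+:3](=[CH2:8])[N-:6]1.c1ccc([C:7]#[CH:1])nc1>>O=C1CC[N:3]2[CH2:8][CH:1]=[C:7](c3ccccn3)[N:6]12`, and where does this step stand in its class? The step drawn here, read from left to right, is a 1,3-dipolar cycloaddition of an azomethine imine to an alkyne. C8-C1 and N6-C7 are the two new bonds. Neither side loses a whole bond: C8-N3 drops to a single bond, and C1-C7 goes from triple to double. The azomethine imine `O=C1CC[N+:3](=[CH2:8])[N-:6]1` is a five-membered ring made of N3, N6, a carbonyl carbon and two methylene carbons. N6 bears the formal negative charge and is bonded to N3 and to the carbonyl carbon. N3 bears the formal positive charge and carries C8, a methylene end outside the ring, through a double bond. The alkyne `c1ccc([C:7]#[CH:1])nc1` has C1 as its end carbon, with one hydrogen on it, and C7 as its inner carbon. C7 carries a pyridine ring, attached through the ring carbon next to the ring nitrogen. The product `O=C1CC[N:3]2[CH2:8][CH:1]=[C:7](c3ccccn3)[N:6]12` has no formal charges, and it consists of two five-membered rings that share both nitrogen atoms. The new ring runs through N3, C8, C1, C7 and N6. In it, C8 is a methylene carbon between N3 and C1, while C1 has one hydrogen and a double bond to C7. C7 has the pyridine ring as its third neighbour. N3 and N6 each have three single bonds. Each reaction energy is taken between the separate, relaxed molecules of the two sides; the energies are electronic, in the gas phase; the two levels differ in how the energy is computed, not in the structures: the geometries are those of B3LYP-D3(BJ)/def2-SVP. The reaction energy of this step is -63.7 kcal/mol at B3LYP-D3(BJ)/def2-SVP, -52.9 kcal/mol at B3LYP-D3(BJ)/def2-TZVP: the reaction energy shifts by +10.8 kcal/mol. In this class, with 448 steps counted, the median shift is +9.2 kcal/mol and eight of ten fall between +8.2 kcal/mol and +10.2 kcal/mol; this step, one of those counted, lies over that span. As to a further step of the class, the reaction energy at B3LYP-D3(BJ)/def2-TZVP is estimated as the one at B3LYP-D3(BJ)/def2-SVP plus 9.2 kcal/mol, with a margin of 1.0 kcal/mol (how far that span reaches from its median); it is the shift's spread that the margin measures: how near either level comes to the true value is another matter. Worked on this step, -63.7 kcal/mol plus 9.2 kcal/mol makes -54.5 kcal/mol, against -52.9 kcal/mol at B3LYP-D3(BJ)/def2-TZVP; the two values lie 1.6 kcal/mol apart, outside the margin; if the 9.2 kcal/mol is left out, the gap comes to 10.8 kcal/mol.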